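On seeing `O=[C:8]=[N:1]C/[N:2]=[CH:4]\O` and its product `O=[C:8]1[C@H:4](O)[N:2]2C[N:1]12`, the forecaster thought of a four-centre closure. The drawn structures say what has to happen. C8 is the carbon of the isocyanate group and N1 is its nitrogen. C4 is the imine carbon that carries the hydroxyl group and N2 is the imine nitrogen. N1 and N2 hang on the same methylene carbon. In the step C4-C8 forms and N2-N1 forms. C4-N2 drops to a single bond, and N1-C8 drops to a single bond. The product is a bicycle as drawn, with a four-membered lactam ring and a three-membered ring of one carbon and two nitrogens sharing the nitrogen-nitrogen edge.

The forecaster reasoned that the product gives up both double bonds and gets two small fused rings in return. It reasoned that the step should therefore cost energy overall, and that the saddle point should lie late on the path with both new bonds already contracted. The forecaster judged the closure to be orbitally disfavoured, so the barrier was expected to be large. For the lengths, the forecaster pictured the carbon-carbon contact as still stretched at the saddle point. The nitrogen-nitrogen contact was expected to be close to its final value, since the forecaster thought that the shared methylene carbon would leave the two nitrogens no room to stay apart.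

Now to the computed structures. The reacting atoms C4, C8, N1 and N2 make up a ring of four atoms at the saddle point, which is marked by a single imaginary frequency of 635i cm-1. The optimised geometry there has C4-C8 at 1.65 Å at the transition state, against C4-C8 at 1.54 Å at the product end of the path. The blind forecast of 2.05 Å for C4-C8 at the transition state came out 0.40 Å too long. Across the ring, the two nitrogens show N2-N1 at 2.02 Å, and the finished bicycle has N2-N1 at 1.57 Å at the product end of the path. On that distance, the blind forecast of 1.80 Å for N2-N1 at the transition state came out 0.22 Å too short.

How far have the two new bonds come by then? A word on definitions: the bond orders are of Wiberg's kind, in the IAO basis and the charges are IAO charges, at B3LYP-D3(BJ)/def2-SVP. In those terms C4-C8 has made 79% of its change in bond order at the transition state, while N2-N1 has made 45% of its change in bond order. The two old double bonds are left with a C4-N2 bond order of 1.14 and an N1-C8 bond order of 1.29. Over both new bonds, the two forming bonds have made 62% of their change in bond order on average. As to where the saddle point sits, the blind forecast that the transition state would be late holds: the transition state is late.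

What remains is the height of the climb. For the energies, what follows is electronic energy at ωB97M-V/def2-TZVP on geometries from B3LYP-D3(BJ)/def2-SVP in the gas phase wherever nothing else is named, with each barrier counted from the minimum at the reactant end of the path. The calculation finds a 55.2 kcal/mol reaction energy in electronic energy between the minima at the two ends of the path at ωB97M-V/def2-TZVP//B3LYP-D3(BJ)/def2-SVP in the gas phase. Getting over the saddle point takes a barrier in electronic energy above the minimum at the reactant end of the path at ωB97M-V/def2-TZVP//B3LYP-D3(BJ)/def2-SVP in the gas phase that comes to 81.8 kcal/mol. The blind forecast of 48.0 kcal/mol for the barrier in electronic energy above the minimum at the reactant end of the path at ωB97M-V/def2-TZVP//B3LYP-D3(BJ)/def2-SVP in the gas phase came out 33.8 kcal/mol too low.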